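What has to happen to the bonds in `O=[C:4]1[CH:1]=[C:6](C2CCC2)[CH2:8]1>>O=[C:4]=[CH:1][C:6](C1CCC1)=[CH2:8]`? As drawn, C4-C8 breaks, and no new bond joins atoms that were apart. C4-C1 rises to a double bond, C6-C8 rises to a double bond, and C1-C6 drops to a single bond. The drawn reactant holds a four-membered ring with a ketone group in it, and a cyclobutyl group hangs from that ring. The cyclobutyl group is drawn alike on both sides. As drawn, from left to right, this step is an electrocyclic ring opening of a cyclobutenone to a vinylketene.

Two questions stand open. How high does the path climb between these two structures, and what exactly is meant when one number is called its barrier? Any such number needs its kind of energy, its zero, its level and its medium stated with it. The level is ωB97M-V/def2-TZVP//B3LYP-D3(BJ)/def2-SVP in the gas phase and the energies are given in electronic energy, unless something else is named; a barrier is counted from the reactant at its lowest located minimum. On those terms the path has a 28.4 kcal/mol barrier above the reactant at its lowest located minimum, in electronic energy at ωB97M-V/def2-TZVP//B3LYP-D3(BJ)/def2-SVP in the gas phase.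

A bare electronic energy leaves the vibrations out. What remains once they are let in? With zero-point energy the path shows a 26.7 kcal/mol barrier above the reactant at its lowest located minimum, in electronic energy with zero-point energy at ωB97M-V/def2-TZVP//B3LYP-D3(BJ)/def2-SVP in the gas phase. Thermal terms are the next thing to ask about, and the enthalpy gives a 26.7 kcal/mol barrier above the reactant at its lowest located minimum, in enthalpy at ωB97M-V/def2-TZVP//B3LYP-D3(BJ)/def2-SVP in the gas phase. A sceptic then wants the free energy, and its harmonic form gives a 26.4 kcal/mol barrier above the reactant at its lowest located minimum, in free energy (harmonic, 1 atm) at ωB97M-V/def2-TZVP//B3LYP-D3(BJ)/def2-SVP in the gas phase. How are the soft vibrations handled in that figure? The treatment of low modes after Grimme gives each vibration an entropy between that of a harmonic oscillator and that of a free rotor, closer to the rotor the softer the vibration, while zero-point energy and enthalpy stay harmonic. Treated that way, the free energy gives a 26.6 kcal/mol barrier above the reactant at its lowest located minimum, in free energy (low modes after Grimme, 1 atm) at ωB97M-V/def2-TZVP//B3LYP-D3(BJ)/def2-SVP in the gas phase. The standard state is the remaining choice of this kind. Under the other standard state the harmonic form gives a 26.4 kcal/mol barrier above the reactant at its lowest located minimum, in free energy (harmonic, 1 M) at ωB97M-V/def2-TZVP//B3LYP-D3(BJ)/def2-SVP in the gas phase. The treatment after Grimme, under that same state, gives a 26.6 kcal/mol barrier above the reactant at its lowest located minimum, in free energy (low modes after Grimme, 1 M) at ωB97M-V/def2-TZVP//B3LYP-D3(BJ)/def2-SVP in the gas phase.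

How much of the number belongs to the method? Leave the geometries where they are and change the energy calculation alone. The barrier in electronic energy above the reactant at its lowest located minimum in the gas phase, always with the saddle point and the minima on both sides as optimised at B3LYP-D3(BJ)/def2-SVP, comes to 25.8 kcal/mol at B3LYP-D3(BJ)/def2-SVP, 26.5 kcal/mol at B3LYP-D3(BJ)/6-31G(d), 28.2 kcal/mol at M06-2X/6-311+G(d,p), 28.7 kcal/mol at PBE0-D3(BJ)/def2-SVP and 28.4 kcal/mol at ωB97M-V/def2-TZVP. Each of these can be held against the geometry's own level. In electronic energy in the gas phase, the change from B3LYP-D3(BJ)/def2-SVP to B3LYP-D3(BJ)/6-31G(d)//B3LYP-D3(BJ)/def2-SVP moves the barrier, counted from the reactant at its lowest located minimum, by 0.7 kcal/mol, which counts as about the same. Next, in electronic energy in the gas phase, the change from B3LYP-D3(BJ)/def2-SVP to M06-2X/6-311+G(d,p)//B3LYP-D3(BJ)/def2-SVP raises the barrier, counted from the reactant at its lowest located minimum, by 2.4 kcal/mol. Likewise, in electronic energy in the gas phase, the change from B3LYP-D3(BJ)/def2-SVP to PBE0-D3(BJ)/def2-SVP//B3LYP-D3(BJ)/def2-SVP raises the barrier, counted from the reactant at its lowest located minimum, by 2.9 kcal/mol.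

One question is left: what happens when a continuum replaces the empty space around the molecule? Two solvents and two models are on hand. For the first solvent, going from the gas phase to a conductor-like polarizable continuum model of toluene at B3LYP-D3(BJ)/def2-SVP, in electronic energy, moves the barrier, counted from the reactant at its lowest located minimum, by 0.9 kcal/mol, which counts as about the same. With the other model, going from the gas phase to the SMD (solvation model based on density) continuum model of toluene at B3LYP-D3(BJ)/def2-SVP, in electronic energy, raises the barrier, counted from the reactant at its lowest located minimum, by 1.9 kcal/mol. Now the second solvent: going from the gas phase to a conductor-like polarizable continuum model of acetonitrile at B3LYP-D3(BJ)/def2-SVP, in electronic energy, raises the barrier, counted from the reactant at its lowest located minimum, by 1.7 kcal/mol. With its other model, going from the gas phase to the SMD (solvation model based on density) continuum model of acetonitrile at B3LYP-D3(BJ)/def2-SVP, in electronic energy, raises the barrier, counted from the reactant at its lowest located minimum, by 2.4 kcal/mol.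

Where does the step lead? The calculation finds a reaction energy of -0.4 kcal/mol between the minima at the two ends of the path, in electronic energy at B3LYP-D3(BJ)/def2-SVP in the gas phase. The step has a reaction energy of 1.4 kcal/mol between the minima at the two ends of the path, in electronic energy at ωB97M-V/def2-TZVP//B3LYP-D3(BJ)/def2-SVP in the gas phase.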